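In the reaction `[CH:8]#[CH:2].c1ccc2c(c1)O[BH:3]O2>>c1ccc2c(c1)O[B:3]([CH:8]=[CH2:2])O2`, the boron atom B3 bears the hydrogen atom H3 and two oxygen atoms, while the alkyne carbons C8 and C2 each bear one hydrogen atom. The step drawn here, read from left to right, is a hydroboration of an alkyne by a free monomeric borane, boron and hydrogen adding to one side over four centres. The alkyne is ethyne, `[CH:8]#[CH:2]`, in which a triple bond joins C8 and C2 and no other group sits on either carbon. The borane `[BH:3]1Oc2ccccc2O1` has three neighbours at B3. Its two oxygen atoms are attached to adjacent carbons of a benzene ring, which closes a five-membered ring containing B3, both oxygen atoms and those two ring carbons. Neither molecule carries a formal charge. Two bonds form and one breaks: C8-B3 is a new bond from boron to one alkyne carbon, C2-H3 is a new bond from the other alkyne carbon to the hydrogen atom, and B3-H3 breaks. In the product `[CH2:2]=[CH:8][B:3]1Oc2ccccc2O1`, B3 bears C8 and the two oxygen atoms, C2 bears the former H3 and one further hydrogen atom, and a double bond joins C8 and C2. In this class two molecules meet at the saddle point; level, geometries and harmonic frequencies: B3LYP-D3(BJ)/def2-SVP, gas phase; both barriers count from the separated molecules. At absolute zero the vibrations still hold energy, the zero-point energy; its change up to the saddle point corrects the electronic barrier. This step's barrier is 30.1 kcal/mol in electronic energy and 30.3 kcal/mol with zero-point energy: a correction of +0.2 kcal/mol. The class is counted over 76 steps: their median correction is +1.8 kcal/mol, and four in five of them fall between +0.1 kcal/mol and +2.2 kcal/mol; the step told here lies inside that range. Adding 1.8 kcal/mol to the electronic barrier of each of these steps gave the one with zero-point energy to within 1.7 kcal/mol in at least four cases in five: the margin to keep. Checked on this step itself: 31.9 kcal/mol from the rule, 30.3 kcal/mol from the calculation, a distance of 1.6 kcal/mol, inside the margin.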